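Start with the groups in the drawing: `CCc1ccc(/[N:6]=[CH:8]/[C:5](C)=[N+:9]=[N-:2])cc1>>CCc1ccc(-[n:6]2[cH:8][c:5](C)[n:9][n:2]2)cc1`.

As drawn, from left to right, this step is a ring closure of an alpha-diazoimine to a 1,2,3-triazole.

The left side is one open-chain molecule. Its nitrogen N6 carries a para-ethylphenyl group, and N6 is double-bonded to C8, a carbon that bears one hydrogen. The neighbouring carbon, C5, carries a methyl group and is the diazo carbon: it is double-bonded to N9, and N9 is double-bonded to the end nitrogen N2. As drawn, N9 has the formal plus charge and N2 the formal minus charge. The chain runs through five atoms in a row, N6, C8, C5, N9 and N2, with N6 and N2 at its two ends.

The right side is one molecule too, built of the same atoms, and it holds a new ring of five atoms, three nitrogens and two carbons. The new bond is N6-N2, and it joins the two ends of the chain. No bond between labelled atoms is cut outright, and no atom leaves. In the same step N6-C8 and C5-N9 each drop to a single bond and C8-C5 gains double-bond character. The formal charges on N9 and N2 are gone from the product as drawn.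

In this class one molecule becomes another; for both reaction energies the reactant side's energy is taken off the product side's: a difference between the minima at the two ends of the path; a single level serves throughout, B3LYP-D3(BJ)/def2-SVP in the gas phase, for geometries and harmonic frequencies too. The correction of this step is +2.1 kcal/mol: its reaction energy is -21.5 kcal/mol in electronic energy and -19.4 kcal/mol with zero-point energy. Every vibration keeps some energy even at absolute zero, its zero-point energy; no molecule is gained or lost here, so the correction reflects stiffer or softer vibrations, not more or fewer of them. Over 550 computed steps of every class in which one molecule becomes another (up to 23 non-hydrogen atoms), +0.3 kcal/mol is the median correction, and from -1.0 kcal/mol to +2.1 kcal/mol lie four in five; where no class is known, nothing is added to the electronic reaction energy; keep a margin of 1.8 kcal/mol. +2.0 kcal/mol is the median correction of 38 counted steps of this one class; four in five of them lie from +2.0 kcal/mol to +2.2 kcal/mol; the step told here stands inside that range. For a further step of the class: add 2.0 kcal/mol to its electronic reaction energy to obtain the one with zero-point energy; margin 0.2 kcal/mol, as far as that range reaches from the median; both margins are on the correction between the two kinds of energy, neither on the level's own error. Here the rule by the count of molecules leaves -21.5 kcal/mol as it stands, and the calculation gives -19.4 kcal/mol: a gap of 2.1 kcal/mol, outside that rule's margin of 1.8 kcal/mol. The class's rule on this step: -21.5 kcal/mol plus 2.0 kcal/mol gives -19.5 kcal/mol, 0.1 kcal/mol from the computed -19.4 kcal/mol, inside the class's margin of 0.2 kcal/mol; on this step the class's rule is the closer of the two.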